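Start from the reacting atoms and work outward, because the drawing already tells a bench chemist most of what sits where: `C1CO[B:3]([CH2:1][CH:7]=[CH2:9])O1.C=C[CH:4]=[O:8]>>C=C[C@@H:4]([CH2:9][CH:7]=[CH2:1])[O:8][B:3]1OCCO1`. As drawn, from left to right, this step is an allylboration of an aldehyde.

On the boron reagent, B3 carries three groups: two oxygens and the allyl chain. The two oxygens belong to a five-membered ring, closed by two methylene carbons, which is the ethylene glycol part of the boron ester. In the allyl chain, C1 is the methylene bonded to B3, C7 is the next carbon along and carries one hydrogen, and C9 is the terminal methylene, doubly bonded to C7. On the aldehyde, C4 is the carbonyl carbon. It bears one hydrogen and a vinyl group, and that vinyl group's double bond stands right next to the reacting carbon. O8 is the carbonyl oxygen, doubly bonded to C4 and attached to nothing else.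

Now compare the two sides of the drawing. Two new bonds form and one breaks. C9-C4 forms, joining the terminal methylene of the allyl chain to the aldehyde carbon. B3-O8 forms, putting the carbonyl oxygen on boron. C1-B3 breaks, taking the allyl chain off boron. The chain therefore reaches the aldehyde carbon through the end that was not bonded to boron, and its double bond changes place: C7-C1 rises to a double bond, and C9-C7 drops to a single bond. In the carbonyl group, O8-C4 drops to a single bond.

The product shows what that leaves behind. C4 now bears four different groups: its hydrogen, the untouched vinyl group, O8 and the new chain through C9. It is drawn as a single stereocentre. The chain ends in C1, now a terminal methylene doubly bonded to C7. O8 bridges C4 and B3, and B3 keeps its five-membered ring, which gives a boron with three oxygens on it and carbon on none of its bonds.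

At the saddle point, the reacting atoms form a ring of six atoms in a chair: B3, C1, C7, C9, C4 and O8.

At B3LYP-D3(BJ)/def2-SVP in the gas phase: electronic energies, counted from the complex of the two partners; a bond's progress is the share made of its change in Wiberg bond order between the path's two ends. 8.4 kcal/mol is the barrier, -29.8 kcal/mol the reaction energy. The saddle point in numbers: C9-C4 2.23 Å (bond order 0.33), B3-O8 1.52 Å (bond order 0.73) and C1-B3 1.75 Å (bond order 0.65). 43%: so far, on the mean, the three forming and breaking bonds have come at the saddle point; over 67 steps of the class, computed alike, the median is 38%, and the middle eight tenths run from 29% to 45%: this step lies inside that span. Of these steps the half with a reaction energy of -36.4 kcal/mol or under has its saddle points at a median of 34%, the other half at 43%: in this class the bonds have come less far at the saddle points of the more downhill steps; this step is of the less downhill half. Three classes, computed alike and ordered by their median reaction energies, each with that median and, behind it, the median of how far the bonds have come at its saddle points: this step's class, 67 steps: -36.4 kcal/mol, 38%; a 6 pi electrocyclic ring closure, 174 steps: -22.7 kcal/mol, 40%; an ester pyrolysis (syn elimination of an acid from a carboxylic or carbonic ester), 54 steps: +9.6 kcal/mol, 53%.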